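The forecaster pictured a ring carbon of the pyrrole attacking a protonated ketimine in this reaction: `Fc1ccc(/[C:4](=[NH+:8]\c2c(c(cs2)CC(C)(C)C)C(c2cccc(Cl)c2)=O)C)cc1.c1c[nH:1][c:2](C)[cH:5]1.O=P([O-])(Oc1ccccc1)Oc1ccccc1>>O=C(c1cc(ccc1)Cl)c1c(scc1CC(C)(C)C)[NH:8][C@:4](C)(c1ccc(F)cc1)[C@H:5]1[C:2](=[NH+:1]C=C1)C.c1ccccc1OP(Oc1ccccc1)(=O)[O-]`. The change drawn is an addition of an indole or pyrrole to an iminium ion, with a phosphate beside both. As drawn, C4-C5 forms, C4-N8 becomes single, C5-C2 falls to a single bond and C2-N1 becomes a double bond. The diphenyl phosphate stands unchanged on both sides. In the product, C5 bears a hydrogen in a five-membered ring, and the positive charge is drawn on N1.

The forecaster reasoned that C4 should raise the barrier on becoming a fully substituted stereocentre. It reasoned that the fluorophenyl ring and the aminothiophene would temper the electrophile by donating into C4. The forecaster thought that the close phosphate would mute the charge further. The forecaster argued that attack through C5 would give a less delocalised cation than attack at the carbon next to nitrogen. The forecaster expected the pyrrole to give up its aromatic character, which should add to the cost. It argued that the barrier should include the loss of some ion-pair stabilisation. The methyl group on C2 was thought to help a little at C2 and N1. The forecaster concluded that these costs should outweigh that help. The forecaster reasoned that a step that was probably uphill should have a late transition state. It expected C4-C5 there to be shortened but unfinished.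

Both geometries and energies are those of OrbMol v2, a neural network potential. Barriers count from the starting minimum, as gas-phase free energy (1 atm, 298 K, low modes after Grimme), if nothing else is said; in that minimum the molecules lie together as one complex. For the step as drawn, the computation shows a barrier of 22.5 kcal/mol. The blind guess of 20.0 kcal/mol for the barrier was 2.5 kcal/mol too low. The other energy of the step is a reaction energy of 16.6 kcal/mol, between the minima at either end, where the products remain together as an ion pair. The path began from a single starting conformer.

The next question concerns the bonds at the transition state. The bond orders are Wiberg values, taken from GFN2-xTB. The new bond appears as C4-C5 with a bond order of 0.37 at the saddle, and the former iminium bond as C4-N8 with a bond order of 1.32. Inside the ring the structure has C5-C2 with a bond order of 1.24, beside C2-N1 with a bond order of 1.41. For the new bond, the optimised structures give C4-C5 measuring 1.60 Å at the path's product end and a C4-C5 distance of 2.10 Å in the transition structure. The forecast of 2.05 Å for C4-C5 ended up 0.05 Å too short. The potential approximates ωB97M-V/def2-TZVPD. A shift fitted to DFT on steps of this kind raised the energy of the saddle point by four tenths of a kcal/mol.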